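`[Br-:2].Fc1ccc([CH2:1][Br:4])cc1`

Two bonds to deal with. Br2-C1 forms. C1-Br4 breaks. I write the step out in full: `[Br-:2].Fc1ccc([CH2:1][Br:4])cc1>>Fc1ccc([CH2:1][Br:2])cc1.[Br-:4]`. The incoming partner is the anion `[Br-:2]`. The other partner is `Fc1ccc([CH2:1][Br:4])cc1`, where C1 is a methylene carbon between the ring and Br4. The fluorine sits on the ring opposite that carbon and takes no part in the bond changes. What leaves is again a bromide, and what remains has the same drawn structure as what I started with.

Now my questions. How high is the saddle point? Which number do I mean when I say that? From where do I count?

I fix a convention before anything else: barriers are counted from the separated molecules; the geometries were optimised in that medium too; unless something else is named they are given in electronic energy, in a conductor-like polarizable continuum model of acetonitrile, at ωB97M-V/def2-TZVP//B3LYP-D3(BJ)/ma-def2-SVP (with p functions on hydrogen). With that settled, the calculation gives a barrier in electronic energy above the separated molecules at ωB97M-V/def2-TZVP//B3LYP-D3(BJ)/ma-def2-SVP (with p functions on hydrogen) in a conductor-like polarizable continuum model of acetonitrile that comes to 15.0 kcal/mol.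

Next I change the kind of energy, one at a time. Zero-point energy is the vibrational energy that a molecule keeps even in its lowest quantum state. With it included I get a barrier in electronic energy with zero-point energy above the separated molecules at ωB97M-V/def2-TZVP//B3LYP-D3(BJ)/ma-def2-SVP (with p functions on hydrogen) in a conductor-like polarizable continuum model of acetonitrile that comes to 14.3 kcal/mol. Then enthalpy, where the computed value is a barrier in enthalpy above the separated molecules at ωB97M-V/def2-TZVP//B3LYP-D3(BJ)/ma-def2-SVP (with p functions on hydrogen) in a conductor-like polarizable continuum model of acetonitrile that comes to 14.2 kcal/mol. Then free energy, and here the saddle point shows a barrier in free energy (harmonic, 1 atm) above the separated molecules at ωB97M-V/def2-TZVP//B3LYP-D3(BJ)/ma-def2-SVP (with p functions on hydrogen) in a conductor-like polarizable continuum model of acetonitrile that comes to 21.4 kcal/mol. What does the treatment of the low modes do? The answer is a barrier in free energy (low modes after Grimme, 1 atm) above the separated molecules at ωB97M-V/def2-TZVP//B3LYP-D3(BJ)/ma-def2-SVP (with p functions on hydrogen) in a conductor-like polarizable continuum model of acetonitrile that comes to 22.2 kcal/mol. What does the standard state do? Keeping that treatment of the low modes, I arrive at a barrier in free energy (low modes after Grimme, 1 M) above the separated molecules at ωB97M-V/def2-TZVP//B3LYP-D3(BJ)/ma-def2-SVP (with p functions on hydrogen) in a conductor-like polarizable continuum model of acetonitrile that comes to 20.3 kcal/mol. For the whole walk from my starting kind to this one, going from electronic energy to free energy (low modes after Grimme, 1 M) at B3LYP-D3(BJ)/ma-def2-SVP (with p functions on hydrogen) in a conductor-like polarizable continuum model of acetonitrile raises the barrier, counted from the separated molecules, by 5.4 kcal/mol.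

Now the other question. From where do I count? There is a second place to start. I take it up next, and I change nothing else. Counted that way, the same saddle point has a barrier in electronic energy above the complex of the two partners at ωB97M-V/def2-TZVP//B3LYP-D3(BJ)/ma-def2-SVP (with p functions on hydrogen) in a conductor-like polarizable continuum model of acetonitrile that comes to 17.1 kcal/mol. With the same zero, the last of my free energies is a barrier in free energy (low modes after Grimme, 1 M) above the complex of the two partners at ωB97M-V/def2-TZVP//B3LYP-D3(BJ)/ma-def2-SVP (with p functions on hydrogen) in a conductor-like polarizable continuum model of acetonitrile that comes to 17.9 kcal/mol. How far apart do the two zeros lie at the level of the geometries? There, counted from the complex of the two partners the barrier in electronic energy at B3LYP-D3(BJ)/ma-def2-SVP (with p functions on hydrogen) in a conductor-like polarizable continuum model of acetonitrile is 1.5 kcal/mol higher than counted from the separated molecules. One caution: in a basis of this size each partner borrows the other's basis functions once the two are close, which lowers the complex and the transition state by a few kcal/mol against the separated molecules (basis-set superposition).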